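We begin with the bonds that form and break, and for those you need the whole step in front of you: `CCc1c([C:4](CC)=[O:9])nnc2c(C(N)=O)ncn12.[FeH2:6]<-1<-2(<-[P:2](CC[NH:1]1CC[P:8]2(C)C)(C)C)<-[C-]#[O+]>>CCc1c([C@@H:4](CC)[O-:9])nnc2c(C(N)=O)ncn12.[FeH+:6]<-1<-2(<-[P:8](CC[NH:1]2CC[P:2]1(C)C)(C)C)<-[C-]#[O+]`

In the drawing C4-H6a forms, and Fe6-H6a breaks. The step is the shift of a hydride from a pincer complex of iron to a carbonyl group, as far as the ion pair. Now take the drawing apart with me, one partner at a time. What sits on the metal? At the start Fe6 bears carbon monoxide and an amine pincer with two dimethylphosphino arms. Arrows in the drawing mark ligands that give both electrons of the bond. Trace the pincer yourself: two-carbon chains run from N1 to P2 and to P8, and N1 carries its own hydrogen, H1. Fe6 also holds a second hydrogen, H6b, beside H6a. A neural network potential named OrbMol v2 gave both energies and geometries.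

Turn to the organic partner. You see a six-membered ring with two adjacent nitrogens, fused to a five-membered ring. The six-membered ring carries an ethyl group and the ketone carbon C4, which bears O9 and a second ethyl group, while the five-membered ring carries a primary amide. In the end drawing, O9 has a negative charge, Fe6 has a positive one, and C4 is a stereocentre.

The drawing leaves some questions open. Do the partners begin apart? The two drawn molecules form a single complex at the start. What spin state does the metal take? The complex was taken as a singlet throughout. How much of the chemistry do you have here? This is a single step of the cycle, from a complex treated as formed. What can you say about the shape before the step? No bond lengths are given for the start and the end, as too few were checked.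

Go on to the moment of transfer. Where does the moving hydrogen stand between its partners? C4-H6a measures 1.75 Å in the transition structure. At the transition state Fe6-H6a measures 1.63 Å. What are the carbonyl group and the amine doing? O9-C4 is 1.25 Å in the transition state. N1-H1 reads 1.02 Å at the saddle point. O9···H1 is 1.94 Å at the transition state. And the other atoms on the metal? At the transition state Fe6-H6b measures 1.55 Å. Fe6-P2 is 2.20 Å at the saddle. At the transition state Fe6-P8 comes to 2.17 Å.

How does it finish? The step ends at an ion pair, in which O9 is held by H1 on N1. At the end H6a still bridges to Fe6, though the drawing shows no bond.

Last come the energies. OrbMol v2 aims to copy ωB97M-V/def2-TZVPD, and a small network taught at that level on like steps corrected its electronic energies. Zero-point energy is not part of the electronic energies, while a hydrogen moves in this step. Gas-phase electronic energy is meant, counted from the starting minimum. On this scale you face a 5.1 kcal/mol barrier. A single conformer and arrangement of the partners was followed, and a lower one is not ruled out. The step ends 5.2 kcal/mol below its start, and that end point sits behind a return barrier of 10.3 kcal/mol.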